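`CS(=O)(=O)/[CH:6]=[CH:4]/[CH:3]=[CH2:9].NC(=O)[CH:2]=[CH2:7]`

Bonds to make: C9-C7 forms, and C6-C2 forms. That is the whole list of new bonds. Nothing breaks outright.

Now the partners. The diene is `CS(=O)(=O)/[CH:6]=[CH:4]/[CH:3]=[CH2:9]`. It carries a methylsulfonyl group on C6, and C9 is its free methylene end. The alkene is `NC(=O)[CH:2]=[CH2:7]`. Its primary amide group hangs on C2, and C7 is the methylene end. I join methylene to methylene, and substituted carbon to substituted carbon.

What happens to the old double bonds? C9-C3 drops to a single bond. C4-C6 drops to a single bond. C7-C2 drops to a single bond. In between, C3-C4 rises to a double bond. I write down the result: `CS(=O)(=O)[C@H:6]1[CH:4]=[CH:3][CH2:9][CH2:7][C@@H:2]1C(N)=O`, a cyclohexene with the sulfonyl and amide groups on neighbouring ring carbons.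

At the saddle point the reacting atoms form a ring of six atoms. The diene is s-cis there, and the approach is exo. That geometry, like the minima on both sides, was optimised at B3LYP-D3(BJ)/def2-SVP. Every other level I look at is a single point on those geometries.

How high is the barrier, and what does the reaction energy come to? A convention before any energy: unless something else is named, an energy here is an electronic energy at B3LYP-D3(BJ)/def2-SVP in the gas phase, and a barrier is counted from the separated molecules. At the geometry's own level I find a barrier in electronic energy above the separated molecules at B3LYP-D3(BJ)/def2-SVP in the gas phase that comes to 1.8 kcal/mol. Beside it stands a -53.6 kcal/mol reaction energy in electronic energy between the separate, relaxed molecules of the two sides at B3LYP-D3(BJ)/def2-SVP in the gas phase.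

How does the number differ at the other levels? I take them by name, one at a time.

I begin with the pair that shares a name in front. The calculation gives a barrier in electronic energy above the separated molecules at M06-2X/6-311+G(d,p)//B3LYP-D3(BJ)/def2-SVP in the gas phase that comes to 8.3 kcal/mol. As for the shift, going from B3LYP-D3(BJ)/def2-SVP to M06-2X/6-311+G(d,p)//B3LYP-D3(BJ)/def2-SVP, in electronic energy in the gas phase, raises the barrier, counted from the separated molecules, by 6.4 kcal/mol. The reaction side comes out as a -51.8 kcal/mol reaction energy in electronic energy between the separate, relaxed molecules of the two sides at M06-2X/6-311+G(d,p)//B3LYP-D3(BJ)/def2-SVP in the gas phase.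

Next, its sibling. Here I read a barrier in electronic energy above the separated molecules at M06-2X/def2-TZVP//B3LYP-D3(BJ)/def2-SVP in the gas phase that comes to 11.4 kcal/mol. Set against the start, going from B3LYP-D3(BJ)/def2-SVP to M06-2X/def2-TZVP//B3LYP-D3(BJ)/def2-SVP, in electronic energy in the gas phase, raises the barrier, counted from the separated molecules, by 9.5 kcal/mol. With it comes a -47.4 kcal/mol reaction energy in electronic energy between the separate, relaxed molecules of the two sides at M06-2X/def2-TZVP//B3LYP-D3(BJ)/def2-SVP in the gas phase.

On to the next name. On the same geometries I get a barrier in electronic energy above the separated molecules at PBE0-D3(BJ)/def2-TZVP//B3LYP-D3(BJ)/def2-SVP in the gas phase that comes to 6.4 kcal/mol. Going from B3LYP-D3(BJ)/def2-SVP to PBE0-D3(BJ)/def2-TZVP//B3LYP-D3(BJ)/def2-SVP, in electronic energy in the gas phase, raises the barrier, counted from the separated molecules, by 4.6 kcal/mol. For the two sides I note a -52.3 kcal/mol reaction energy in electronic energy between the separate, relaxed molecules of the two sides at PBE0-D3(BJ)/def2-TZVP//B3LYP-D3(BJ)/def2-SVP in the gas phase.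

One level is left. It returns a barrier in electronic energy above the separated molecules at ωB97X-D/6-311+G(d,p)//B3LYP-D3(BJ)/def2-SVP in the gas phase that comes to 11.3 kcal/mol. Going from B3LYP-D3(BJ)/def2-SVP to ωB97X-D/6-311+G(d,p)//B3LYP-D3(BJ)/def2-SVP, in electronic energy in the gas phase, raises the barrier, counted from the separated molecules, by 9.5 kcal/mol. The last entry is a -51.9 kcal/mol reaction energy in electronic energy between the separate, relaxed molecules of the two sides at ωB97X-D/6-311+G(d,p)//B3LYP-D3(BJ)/def2-SVP in the gas phase.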